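Here is the step on the board today: `C[C:8](C(F)(F)F)=[CH2:10].FC(F)(F)[C:3](=[O:6])[O:1][OH:9]>>C[C@:8]1(C(F)(F)F)[CH2:10][O:9]1.FC(F)(F)[C:3]([OH:6])=[O:1]`. Start with what sits on the reacting atoms. C8 carries a methyl group and a trifluoromethyl group, and it is joined by the double bond to C10, a bare methylene end. In the other partner, H9 sits on O9, O9 is bonded to O1, and O1 is bonded to C3. C3 in turn carries a trifluoromethyl group and O6, its double-bonded oxygen.

The step drawn here, read from left to right, is an epoxidation of an alkene by a peracid (the Prilezhaev reaction).

Now read the right-hand side of the drawing and compare it with the left. One product, `C[C@:8]1(C(F)(F)F)[CH2:10][O:9]1`, holds a three-membered ring. The other product is `[O:1]=[C:3]([OH:6])C(F)(F)F`. Count the bonds with me. Three bonds form: C10-O9, C8-O9 and H9-O6. Two break: O9-H9 and O9-O1. You will also see that C10-C8 drops to a single bond, O1-C3 rises to a double bond, and C3-O6 drops to a single bond. Notice that H9 moves from O9 to O6 within the same partner, while O9 is the atom that both alkene carbons bond to.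

The drawing leaves two things open, and we will take them up as the path brings them: where the transition state lies and how the bonds are timed.

You need two conventions for the numbers. The level is B3LYP-D3(BJ)/def2-SVP in the gas phase and the energies are given in electronic energy, unless something else is named; a barrier is counted from the complex of the two partners. By bond order is meant the Wiberg bond order in the IAO basis.

Now keep your eye on O9. At 25% of the stretch of the path in which the bonds change the electronic energy at B3LYP-D3(BJ)/def2-SVP in the gas phase is 16.1 kcal/mol above the complex of the two partners, with C10-O9 at 2.24 Å (bond order 0.17), C8-O9 at 2.19 Å (0.16), H9-O6 at 1.70 Å (0.11), O9-H9 at 1.00 Å (0.74), O9-O1 at 1.68 Å (0.71).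

Where does the transition state lie? The transition state comes at 41% of the stretch of the path in which the bonds change, and judged by how far the bond changes have come, the transition state is early.

How high is it? The calculation gives a barrier of 18.3 kcal/mol in electronic energy above the complex of the two partners at B3LYP-D3(BJ)/def2-SVP in the gas phase. Right beside it stands a barrier of 26.8 kcal/mol in electronic energy above the complex of the two partners at ωB97M-V/def2-TZVP//B3LYP-D3(BJ)/def2-SVP in the gas phase.

Do the bonds change together or one after the other? Along the path C10-O9 and C8-O9 change together, and along the path H9-O6 and O9-H9 change together.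

How do these two pairs stand to each other? Along the path C10-O9 changes before O9-H9, and along the path H9-O6 lags behind O9-O1.

Along the path the bonds change in one stage.

Now move your eye to H9, and to O1 as well. At 73% of the stretch of the path in which the bonds change the electronic energy at B3LYP-D3(BJ)/def2-SVP in the gas phase is 7.0 kcal/mol above the complex of the two partners, with C10-O9 at 1.77 Å (bond order 0.68), C8-O9 at 1.76 Å (0.62), H9-O6 at 1.52 Å (0.26), O9-H9 at 1.11 Å (0.58), O9-O1 at 2.13 Å (0.15).

At 73% of that stretch the path is not yet at its end: the energy there lies 64.4 kcal/mol above the minimum at the product end of the path. For the whole step the calculation arrives at a reaction energy in electronic energy between the minima at the two ends of the path at B3LYP-D3(BJ)/def2-SVP in the gas phase that comes to -57.4 kcal/mol.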